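`Br[C@@H:2]1[CH2:8][C:4](c2ccccc2)=[N:7]1>>Br/[CH:2]=[N:7]/[C:4](c1ccccc1)=[CH2:8]`

`FC(F)(F)O[C@H:2]1[CH2:8][C:4](c2ccccc2)=[N:7]1>>FC(F)(F)O/[CH:2]=[N:7]/[C:4](c1ccccc1)=[CH2:8]`

Read from left to right, both reactions drawn here are of one class: each is a four-electron ring opening of a 1-azetine.

The single change between the two structures is the group on C2: the bromo member carries a bromine atom there, and the trifluoromethoxy member carries a trifluoromethoxy group, bonded to C2 through its oxygen atom. The rest of the drawing is common to both. Each reactant is a four-membered ring of three carbon atoms and one nitrogen atom, and the ring holds one double bond, between carbon and nitrogen. Going round the ring, C2 is bonded to N7 and to the methylene carbon C8, C8 is bonded to C4, and C4 is joined to N7 by the double bond. C4 bears a phenyl group, and C2 bears one hydrogen atom beside the varied group. In both reactions the C8-C2 bond breaks, which opens the ring, and no new bond forms as drawn. C8-C4 rises to a double bond, N7-C2 rises to a double bond, and C4-N7 drops to a single bond. The varied group stands directly on C2, one end of the breaking bond, and its own bond to C2 stays intact as drawn. Each product is an open chain running C8, C4, N7, C2, with a terminal methylene group at C8, the phenyl group on C4, and the varied group and one hydrogen atom on C2.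

One set of geometries, from the gas phase, serves both media; the numbers compared are electronic energies at B3LYP-D3(BJ)/def2-SVP; two barriers that lie 1.0 kcal/mol or less apart count as too close to call; for either member a barrier is the height above the reactant at its lowest located minimum. In the gas phase one finds a barrier of 31.0 kcal/mol for the bromo member and of 27.1 kcal/mol for the trifluoromethoxy member; the trifluoromethoxy member's is the lower by 3.9 kcal/mol. The barriers in a conductor-like polarizable continuum model of toluene are 31.6 kcal/mol for the bromo member and 27.9 kcal/mol for the trifluoromethoxy member; between the two lies a gap of 3.7 kcal/mol, the trifluoromethoxy member being the lower. From the gas phase to the conductor-like model of toluene the bromo member's barrier moves by +0.6 kcal/mol and the trifluoromethoxy member's by +0.8 kcal/mol; the trifluoromethoxy member's barrier less the bromo member's makes a gap of -3.9 kcal/mol before the change and of -3.7 kcal/mol after, a move of 0.2 kcal/mol. Across 399 counted pairs of 336 reactions in this class, barriers move by 0.2 kcal/mol in the median, gaps by 0.2 kcal/mol, each taken without its sign; in eight of ten pairs the gap moves by 0.5 kcal/mol at most; of the 266 pairs whose gap is called in the gas phase, the order in the conductor-like model of toluene is the same in 256, the reverse in none and too close to call in 10; the count takes in this pair too. As for a further pair of this class, the estimate of the gap in the conductor-like model of toluene is the gap in the gas phase, to within 0.5 kcal/mol in eight cases of ten; a barrier's own median move, 0.2 kcal/mol, does not exceed a gap's 0.2 kcal/mol; the 0.5 kcal/mol comes from the spread of the gaps' moves and says nothing of the error of the continuum model. This pair's gap moves by 0.2 kcal/mol, within the allowance of 0.5 kcal/mol; the pair's order holds: the trifluoromethoxy member has the lower barrier in the gas phase and in the conductor-like model of toluene.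

How often such an estimate holds was counted on some computed cases of the class; for further cases it may hold less often.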